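The 3,5-difluorophenyl member is `Fc1cc(F)cc([C:5]([CH2:1][O:8][CH:6]=[CH2:3])=[CH2:4])c1>>Fc1cc(F)cc([C:5](=[CH2:1])[CH2:4][CH2:3][CH:6]=[O:8])c1`, and the hydroxymethyl member is `OC[C:5]([CH2:1][O:8][CH:6]=[CH2:3])=[CH2:4]>>OC[C:5](=[CH2:1])[CH2:4][CH2:3][CH:6]=[O:8]`.

Taken from left to right as drawn, each of the two reactions is a Claisen-type [3,3]-sigmatropic rearrangement of an allyl vinyl or allyl aryl ether, sulfide or amine.

The 3,5-difluorophenyl member and the hydroxymethyl member share one labelled chain of six atoms, C3, C6, O8, C1, C5 and C4, and the same bonds change in both. On the left-hand side of each stands an open-chain ether: C3 and C6 form a vinyl group on O8, and O8 is joined through C1 to C5, which carries C4 as a terminal methylene. On the right-hand side stands an aldehyde with a terminal alkene: C6 is the aldehyde carbon, C3 and C4 link it to C5, and C1 is the terminal methylene on C5. C3-C4 forms and O8-C1 breaks. C6-O8 rises to a double bond, as does C1-C5, while C3-C6 and C5-C4 each drop to a single bond. The one group that is changed stands on C5, an atom whose bonds change, on both sides of each reaction. In the 3,5-difluorophenyl member a ring carbon is bonded to C5, and the two fluorine atoms stand further off on that ring. In the hydroxymethyl member a methylene carbon is bonded to C5, and its hydroxyl oxygen stands further off.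

The structures of reactants and products were optimised once, at B3LYP-D3(BJ)/def2-SVP, and both levels use them; a difference of 1.0 kcal/mol or less is too close to call; above that, the lower reaction energy is the more negative or less positive one; gas phase and electronic energy are common to the four reaction energies; right-hand side less left-hand side, taken between the reactant and the product, each at its lowest located minimum: that is either member's reaction energy.

For the reaction energy at B3LYP/def2-SVP the calculation returns -18.3 kcal/mol for the 3,5-difluorophenyl member and -18.5 kcal/mol for the hydroxymethyl member; with a difference of 0.2 kcal/mol no lower member is named.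

The 3,5-difluorophenyl member's reaction energy at B3LYP-D3(BJ)/def2-SVP amounts to -17.8 kcal/mol, the hydroxymethyl member's to -20.1 kcal/mol: a difference of 2.3 kcal/mol, and the hydroxymethyl member lies lower.

On paper, the hydroxymethyl member's reaction forwards and the 3,5-difluorophenyl member's backwards add up to an exchange, whose energy is the hydroxymethyl member's reaction energy less the 3,5-difluorophenyl member's.

On going from B3LYP/def2-SVP to B3LYP-D3(BJ)/def2-SVP the reaction energy of the 3,5-difluorophenyl member shifts by +0.5 kcal/mol, the one of the hydroxymethyl member by -1.6 kcal/mol: the difference goes from -0.2 kcal/mol to -2.3 kcal/mol, a change of 2.1 kcal/mol.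

Within the class (1,479 counted pairs from 1,517 reactions), by size, reaction energies shift by 1.5 kcal/mol in the median and differences change by 0.7 kcal/mol; eight in ten differences change by no more than 1.5 kcal/mol; a lower member can be named at B3LYP/def2-SVP in 1,088 pairs: at B3LYP-D3(BJ)/def2-SVP the same member is lower in 931, the other in 5, and the call is too close in 152; the pairs counted for the class include this pair.

For a pair of the class that was not counted, the difference at B3LYP-D3(BJ)/def2-SVP can be put equal to the one at B3LYP/def2-SVP, a rule that is off by 1.5 kcal/mol or less eight times out of ten; in 931 of the 1,088 ranked pairs the lower member stays the same; one reaction energy alone shifts by 1.5 kcal/mol in the median, at least double the 0.7 kcal/mol of a difference; whether either level is right in itself, these counts do not say.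

Held against that rule, this pair's difference changes by 2.1 kcal/mol, outside the rule's 1.5 kcal/mol; at B3LYP/def2-SVP no lower member can be named, while at B3LYP-D3(BJ)/def2-SVP the hydroxymethyl member lies lower.

How often such an estimate holds was counted on some computed cases of the class; for further cases it may hold less often.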